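The dimethylamide group of `CN(C)C(=O)[C:11]1=[CH:6][CH:3]=[CH:7][CH2:9][CH2:13]1` stands on C11, a carbon of a six-membered ring, and is attached through its carbonyl carbon. C11 is bonded to C13, one of the two ring methylene carbons; the other, C9, is bonded to C13 and to C7. C13 is thus the direct neighbour of the carbon that bears the group, and C9 lies one ring bond further on. C6, C3 and C7 each bear one hydrogen. The ring's double bonds are C11-C6 and C3-C7, joined through the single bond C6-C3, and C11 stands at one end of this diene. The second molecule, `[CH2:5]=[CH2:8]`, is ethene: C5 and C8 are two methylene ends that carry hydrogens alone. The full reaction is `CN(C)C(=O)[C:11]1=[CH:6][CH:3]=[CH:7][CH2:9][CH2:13]1.[CH2:5]=[CH2:8]>>CN(C)C(=O)[c:11]1[cH:6][cH:3][cH:7][cH:9][cH:13]1.[CH3:5][CH3:8]`. As drawn, from left to right, this step is a transfer of two hydrogens from a dihydroarene to an alkene, drawn as one step. The hydrogens taken from the ring are H9 on C9 and H13 on C13, which stand on neighbouring ring atoms, and one further hydrogen remains on each of these carbons. C9-H9 and C13-H13 break. The new bonds H9-C5 and H13-C8 form, and C5-C8 drops to a single bond. In the ring, C9-C13, C9-C7, C13-C11 and C6-C3 gain double-bond character, and the drawn double bonds C11-C6 and C3-C7 become bonds of a benzene ring. The products are `CN(C)C(=O)[c:11]1[cH:6][cH:3][cH:7][cH:9][cH:13]1`, a benzene ring with the dimethylamide group on C11, and ethane, `[CH3:5][CH3:8]`, with three hydrogens on each of C5 and C8. Counted from the separated molecules: electronic energies, gas phase, geometries from B3LYP-D3(BJ)/def2-SVP throughout. At M06-2X/def2-TZVP this step's barrier is 31.2 kcal/mol, at ωB97M-V/def2-TZVP 32.9 kcal/mol: a move by +1.7 kcal/mol. Among the 33 steps of its class computed alike the median move is +1.3 kcal/mol; between +0.9 kcal/mol and +1.7 kcal/mol lie eight of ten: this step lies at the upper edge of that span. Add the class's median to a barrier at M06-2X/def2-TZVP: in eight of ten or more of these steps the sum lay within 0.4 kcal/mol of the barrier at ωB97M-V/def2-TZVP; on a next step of the class allow for as much. On this step itself 31.2 kcal/mol with the median added gives 32.5 kcal/mol, 0.4 kcal/mol from the 32.9 kcal/mol at ωB97M-V/def2-TZVP: within that allowance; with nothing added the two barriers lie 1.7 kcal/mol apart; this step is one of the 33 steps counted.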